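On seeing `[H]/[N:1]=[C:8](\C)[CH:7](O)[CH2:2]C` and its two fragments, `C/[CH:2]=[CH:7]/O` and `C[C-:8]=[NH2+:1]`, the forecaster thought of one cyclic hand-over of a hydrogen. The drawn structures say what has to happen. H2 sits on C2, and C2-H2 breaks. N1 is the imine nitrogen, and N1-H2 forms. C7 carries the hydroxyl group and is joined to the imine carbon C8, and C7-C8 breaks. C7-C2 rises to a double bond, which leaves the hydroxyl group standing on an alkene. The other fragment is drawn with a negative formal charge on C8 and a positive one on N1.

The forecaster reasoned that the electrons of the carbon-carbon bond being cut would stay on the imine carbon. It reasoned that the hydrogen would have to cross a short loop of five atoms, which it thought should be less comfortable than a loop of six. The forecaster judged the charge-separated fragment to be a costly species, with no group that would steady the negative carbon. The methyl group on that carbon was thought to make matters slightly worse. The hydroxyl and methyl groups on the new alkene were expected to help, but the forecaster thought that help would count for less than the cost of separating the charges. From an unfavourable product side it inferred that the transition state should look like the products. The carbon-carbon bond should then be stretched toward rupture, and the hydrogen should be close to nitrogen at a distance somewhat beyond a normal bond. For the barrier the forecaster pictured the range that it would assign to hard fragmentations giving charge-separated pieces without a surrounding medium.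

Now the geometry of the saddle point, starting with the hydrogen. In the optimised structure the hydrogen's new partner is found with N1-H2 at 1.15 Å at the transition state, against N1-H2 at 1.02 Å at the product end of the path. On this distance, the blind forecast of 1.30 Å for N1-H2 at the transition state was 0.15 Å too long, which counts as a hit. The carbon it leaves has C2-H2 at 1.65 Å, compared with C2-H2 at 1.10 Å at the reactant end of the path. The bond between the two fragments shows C7-C8 at 2.17 Å at the transition state, where it began with C7-C8 at 1.53 Å at the reactant end of the path. The blind forecast of 2.25 Å for C7-C8 at the transition state was 0.08 Å too long, which counts as a hit.

How far have the bonds come? A word on the measure: bond orders are Wiberg bond orders in the IAO basis and charges are IAO charges, at B3LYP-D3(BJ)/def2-SVP. By that measure N1-H2 has covered 72% of the way to its product bond order at the transition state, and C2-H2 has covered 75% of the way to its product bond order. For the carbon-carbon bond, C7-C8 has covered 61% of the way to its product bond order. The new alkene bond has a bond order of 1.41 for C7-C2. Over the set, the three forming and breaking bonds have made 69% of their change in bond order on average. As to where the saddle point lies, the blind forecast that the transition state would be late holds: the transition state is late.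

What remains is the height of the climb. For the energies, barriers are counted from the minimum at the reactant end of the path; unless something else is named they are given in electronic energy, in the gas phase, at ωB97M-V/def2-TZVP//B3LYP-D3(BJ)/def2-SVP. The two ends of the path are separated by a reaction energy of 53.3 kcal/mol in electronic energy between the minima at the two ends of the path at ωB97M-V/def2-TZVP//B3LYP-D3(BJ)/def2-SVP in the gas phase. The calculation finds a barrier of 75.6 kcal/mol in electronic energy above the minimum at the reactant end of the path at ωB97M-V/def2-TZVP//B3LYP-D3(BJ)/def2-SVP in the gas phase. Against that figure, the blind forecast of 58.0 kcal/mol for the barrier in electronic energy above the minimum at the reactant end of the path at ωB97M-V/def2-TZVP//B3LYP-D3(BJ)/def2-SVP in the gas phase was 17.6 kcal/mol too low.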